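Two silicon atoms react in `C[Si:7]Cl.FC(F)(F)c1ccc([SiH3:6])cc1>>C[Si@H:7](Cl)[SiH2:6]c1ccc(C(F)(F)F)cc1`. Si7 bears a methyl group and a chlorine atom and has no hydrogen. Si6 bears three hydrogens, H6 among them, and a benzene ring; the ring holds a trifluoromethyl group para to Si6. Reading across the arrow, Si7-Si6 forms, Si7-H6 forms and Si6-H6 breaks, and Si7 ends up with four neighbours: the methyl group, the chlorine atom, Si6 and the former H6. As drawn, from left to right, this step is an insertion of a silylene into the Si-H bond of a hydrosilane. The silylene in this step bears a chlorine atom on its silicon.

Where does the geometry of this path come from? The saddle point and the minima on both sides were optimised at B3LYP-D3(BJ)/def2-SVP. Every other level named below is a single point on those geometries. The level is B3LYP-D3(BJ)/def2-SVP in the gas phase and the energies are given in electronic energy, unless something else is named; a barrier is counted from the complex of the two partners.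

That leaves two open questions. How far does the barrier of this one saddle point differ from level to level, and how far does the energy between the two ends of the path differ?

Take the barrier first, and begin with the step to B3LYP-D3(BJ)/def2-TZVP. What does that do? Going from B3LYP-D3(BJ)/def2-SVP to B3LYP-D3(BJ)/def2-TZVP//B3LYP-D3(BJ)/def2-SVP, in electronic energy in the gas phase, lowers the barrier, counted from the complex of the two partners, by 3.7 kcal/mol.

And what does ωB97X-D/def2-SVP do to it? Going from B3LYP-D3(BJ)/def2-SVP to ωB97X-D/def2-SVP//B3LYP-D3(BJ)/def2-SVP, in electronic energy in the gas phase, lowers the barrier, counted from the complex of the two partners, by 3.2 kcal/mol.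

With both shifts settled, how high is the barrier itself at each of these levels? In the calculation, the barrier in electronic energy above the complex of the two partners in the gas phase, always with the saddle point and the minima on both sides as optimised at B3LYP-D3(BJ)/def2-SVP, comes to 15.1 kcal/mol at B3LYP-D3(BJ)/def2-SVP, 11.4 kcal/mol at B3LYP-D3(BJ)/def2-TZVP and 11.9 kcal/mol at ωB97X-D/def2-SVP.

Now the two ends of the path, from the complex on the left to the new silicon-silicon compound on the right. What separates them, level by level? The calculation gives a reaction energy of -33.3 kcal/mol at B3LYP-D3(BJ)/def2-SVP in the gas phase, in electronic energy, between the minima at the two ends of the path for the step as drawn. Next comes a reaction energy of -35.8 kcal/mol at B3LYP-D3(BJ)/def2-TZVP//B3LYP-D3(BJ)/def2-SVP in the gas phase, in electronic energy, between the minima at the two ends of the path. The third entry is a reaction energy of -38.4 kcal/mol at ωB97X-D/def2-SVP//B3LYP-D3(BJ)/def2-SVP in the gas phase, in electronic energy, between the minima at the two ends of the path.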